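Bonds to settle: in `COC(=O)[C:6]1=[CH:7][C@@H:2]2[O:11][C:9](=O)[C@H:3]1[CH:8]=[C:4]2CO>>COC(=O)[c:6]1[cH:7][cH:2][c:4](CO)[cH:8][cH:3]1.O=[C:9]=[O:11]`, two have to break, C3-C9 and C2-O11. As drawn, from left to right, this step is a retro-Diels-Alder loss of carbon dioxide from the bicyclic adduct of a 2-pyrone and an alkyne. Atoms that were apart get no new bond in the drawing.

I read the rest off the structures. The six carbons C2, C3, C4, C6, C7 and C8 form a ring in the reactant, and O11 and C9 bridge it between C2 and C3. C6 carries the ester group and C4 the hydroxymethyl group. Both groups stay where they are, and the same six carbons end up as the benzene ring of `COC(=O)c1ccc(CO)cc1`. C9 goes off with O11 and its carbonyl oxygen as `O=[C:9]=[O:11]`, and O11-C9 rises to a double bond.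

What do I want to know? How high is the saddle point between these two ends? When I say the barrier, which number do I mean? How far does that number move with the kind of energy, and how far with the level of theory?

I need a convention before any number: barriers are counted from the reactant at its lowest located minimum; unless something else is named they are given in electronic energy, in the gas phase, at ωB97M-V/def2-TZVP//B3LYP-D3(BJ)/def2-SVP. On that footing the calculation places the step at a barrier in electronic energy above the reactant at its lowest located minimum at ωB97M-V/def2-TZVP//B3LYP-D3(BJ)/def2-SVP in the gas phase that comes to 20.5 kcal/mol. That is my reference.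

Now I keep the saddle point and walk through the kinds of energy, one at a time. With the zero-point term in, I write down a barrier in electronic energy with zero-point energy above the reactant at its lowest located minimum at ωB97M-V/def2-TZVP//B3LYP-D3(BJ)/def2-SVP in the gas phase that comes to 18.8 kcal/mol. Enthalpy comes next, and it gives a barrier in enthalpy above the reactant at its lowest located minimum at ωB97M-V/def2-TZVP//B3LYP-D3(BJ)/def2-SVP in the gas phase that comes to 18.9 kcal/mol. The next stop is free energy, where I have a barrier in free energy (harmonic, 1 atm) above the reactant at its lowest located minimum at ωB97M-V/def2-TZVP//B3LYP-D3(BJ)/def2-SVP in the gas phase that comes to 18.6 kcal/mol. Treating the low modes after Grimme, I reach a barrier in free energy (low modes after Grimme, 1 atm) above the reactant at its lowest located minimum at ωB97M-V/def2-TZVP//B3LYP-D3(BJ)/def2-SVP in the gas phase that comes to 18.7 kcal/mol.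

A standard state is the reference concentration, or pressure, at which each species is taken when a free energy is quoted for dissolved species. The harmonic treatment with that reference gives a barrier in free energy (harmonic, 1 M) above the reactant at its lowest located minimum at ωB97M-V/def2-TZVP//B3LYP-D3(BJ)/def2-SVP in the gas phase that comes to 18.6 kcal/mol. The Grimme treatment with it gives a barrier in free energy (low modes after Grimme, 1 M) above the reactant at its lowest located minimum at ωB97M-V/def2-TZVP//B3LYP-D3(BJ)/def2-SVP in the gas phase that comes to 18.7 kcal/mol.

I walk the same road once more at the level that made the geometries. Going from electronic energy to electronic energy with zero-point energy at B3LYP-D3(BJ)/def2-SVP in the gas phase lowers the barrier, counted from the reactant at its lowest located minimum, by 1.7 kcal/mol. For enthalpy, going from electronic energy to enthalpy at B3LYP-D3(BJ)/def2-SVP in the gas phase lowers the barrier, counted from the reactant at its lowest located minimum, by 1.6 kcal/mol. For the harmonic free energy, going from electronic energy to free energy (harmonic, 1 atm) at B3LYP-D3(BJ)/def2-SVP in the gas phase lowers the barrier, counted from the reactant at its lowest located minimum, by 1.9 kcal/mol.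

Next I hold the structures still and change the electronic method alone. Keeping the structures of the saddle point and of the minima on both sides as B3LYP-D3(BJ)/def2-SVP gave them, the barrier in electronic energy above the reactant at its lowest located minimum in the gas phase is 15.3 kcal/mol at B3LYP-D3(BJ)/def2-SVP, 15.2 kcal/mol at B3LYP/6-31G(d), 14.6 kcal/mol at B3LYP-D3(BJ)/6-31G(d), 19.1 kcal/mol at PBE0-D3(BJ)/def2-SVP and 20.5 kcal/mol at ωB97M-V/def2-TZVP. Each of these also has its shift against the method that made the geometries, and I take them one by one. Set against B3LYP-D3(BJ)/def2-SVP, B3LYP/6-31G(d)//B3LYP-D3(BJ)/def2-SVP moves the barrier, counted from the reactant at its lowest located minimum, by 0.1 kcal/mol, which counts as about the same, both in electronic energy in the gas phase. Next in line, set against B3LYP-D3(BJ)/def2-SVP, B3LYP-D3(BJ)/6-31G(d)//B3LYP-D3(BJ)/def2-SVP moves the barrier, counted from the reactant at its lowest located minimum, by 0.7 kcal/mol, which counts as about the same, both in electronic energy in the gas phase. And for the remaining one, set against B3LYP-D3(BJ)/def2-SVP, PBE0-D3(BJ)/def2-SVP//B3LYP-D3(BJ)/def2-SVP raises the barrier, counted from the reactant at its lowest located minimum, by 3.8 kcal/mol, both in electronic energy in the gas phase.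

Where does the step lead? The path shows a reaction energy in electronic energy between the minima at the two ends of the path at B3LYP-D3(BJ)/def2-SVP in the gas phase that comes to -54.4 kcal/mol. The step ends with a reaction energy in electronic energy between the minima at the two ends of the path at ωB97M-V/def2-TZVP//B3LYP-D3(BJ)/def2-SVP in the gas phase that comes to -48.1 kcal/mol.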